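`C/[N+:7]([CH2-:1])=[CH:9]\C#N.COC(=O)[CH:4]=[CH2:6]`

Two bonds have to be made in every member of this series, C9-C4 and C1-C6, and C4-C6 drops to a single bond in the same step, as does N7-C9. The shared partner is `C/[N+:7]([CH2-:1])=[CH:9]\C#N`, drawn with a positive charge on N7, a negative charge on C1, a methyl group on N7 and a cyano group on C9. The other partner has a double bond between C4 and C6, as in `COC(=O)[CH:4]=[CH2:6]`, where C6 is a methylene end and C4 bears the methoxycarbonyl group. For this member the whole step reads `C/[N+:7]([CH2-:1])=[CH:9]\C#N.COC(=O)[CH:4]=[CH2:6]>>COC(=O)[C@@H:4]1[C@H:9](C#N)[N:7](C)[CH2:1][CH2:6]1`. The drawn product holds a five-membered ring of one nitrogen and four carbons. That ring runs from N7 through C1, C6, C4 and C9 back to N7.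

What differs from member to member is the group on C4, and this group sits directly on the carbon that takes up the bond to C9. Read by the atom that links the group to C4, the twelve members fall into four sets. In the methoxycarbonyl, dimethylcarbamoyl, carbamoyl and trifluoroacetyl members that atom is a carbonyl carbon, as in `C=CC(=O)N(C)C` and `C=CC(=O)C(F)(F)F`. The methoxy and acetoxy members link through oxygen (`C=COC`, `C=COC(C)=O`), and the nitro member links through nitrogen (`C=C[N+](=O)[O-]`). The remaining five link through a saturated carbon: the trifluoromethyl and pentafluoroethyl groups carry fluorine on that carbon, while the methyl, cyclopropyl and cyanomethyl groups carry none. The calculation gives the methoxycarbonyl, dimethylcarbamoyl, carbamoyl and trifluoroacetyl members a transition state of endo shape, with the carbonyl group turned s-cis to the reacting C4-C6 double bond.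

How high does the barrier stand for each group, and which other quantity changes from member to member along with it? Which of the two new bonds has come further, and does the answer change with the group on C4?

Throughout, energies are given in electronic energy at ωB97M-V/def2-TZVP//B3LYP-D3(BJ)/def2-SVP in the gas phase, unless something else is named, and a barrier is counted from the separated molecules. Now the climb for each member. In rising order of the barrier in electronic energy above the separated molecules at ωB97M-V/def2-TZVP//B3LYP-D3(BJ)/def2-SVP in the gas phase: the trifluoroacetyl member, -7.6 kcal/mol, and the dimethylcarbamoyl member, -7.4 kcal/mol, about the same; the methoxycarbonyl member, -5.8 kcal/mol, and the carbamoyl member, -5.7 kcal/mol, about the same; the nitro member, -4.4 kcal/mol; the pentafluoroethyl member, -0.9 kcal/mol, and the trifluoromethyl member, -0.1 kcal/mol, and the cyanomethyl member, 0.0 kcal/mol, about the same; the acetoxy member, 1.1 kcal/mol; the methyl member, 3.1 kcal/mol, and the cyclopropyl member, 3.5 kcal/mol, about the same; the methoxy member, 4.8 kcal/mol. The calculation gives a range of 12.4 kcal/mol between the lowest and the highest value of the barrier in electronic energy above the separated molecules at ωB97M-V/def2-TZVP//B3LYP-D3(BJ)/def2-SVP in the gas phase in the series. Beside it stands a range of 13.6 kcal/mol between the lowest and the highest value of the barrier in electronic energy above the separated molecules at B3LYP-D3(BJ)/def2-SVP in the gas phase in the series.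

The atom that bears the group is the place to begin. By bond order is meant the Wiberg bond order in the IAO basis, by charge the IAO charge, at B3LYP-D3(BJ)/def2-SVP. In rising order of the charge on C4 at the transition state: the trifluoromethyl member, -0.23 e, and the carbamoyl member, -0.22 e, and the dimethylcarbamoyl member, -0.22 e, and the methoxycarbonyl member, -0.22 e, and the pentafluoroethyl member, -0.22 e, and the trifluoroacetyl member, -0.22 e, about the same; the cyanomethyl member, -0.15 e, and the cyclopropyl member, -0.13 e, and the methyl member, -0.13 e, and the nitro member, -0.13 e, about the same; the acetoxy member, 0.03 e; the methoxy member, 0.06 e.

Does the charge on C4 at the transition state go along with the barrier?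

Among the twelve members, in thirty-nine of the forty-three pairs that differ in both, the lower barrier in electronic energy above the separated molecules at ωB97M-V/def2-TZVP//B3LYP-D3(BJ)/def2-SVP in the gas phase goes with the more negative charge on C4 at the transition state, in the other four with the more positive; in seventeen further pairs the barrier differs though that charge does not.

C6, the methylene end, is the next atom to look at. Its values include C6 with a charge of -0.36 e at the transition state of the methoxy member, C6 with a charge of -0.32 e at the transition state of the methyl member and C6 with a charge of -0.24 e at the transition state of the trifluoroacetyl member.

The distance between C9 and C4 comes next, set out by the sets drawn above. For three of the carbonyl groups the optimised structures show a C9-C4 distance of 2.62 Å at the transition state of the methoxycarbonyl member, a C9-C4 distance of 2.60 Å at the transition state of the dimethylcarbamoyl member and a C9-C4 distance of 2.81 Å at the transition state of the trifluoroacetyl member. The fourth carbonyl group comes with a C9-C4 distance of 2.59 Å at the transition state of the carbamoyl member. The nitro group comes with a C9-C4 distance of 2.65 Å at the transition state of the nitro member. The two groups with fluorine on the linking carbon have a C9-C4 distance of 2.58 Å at the transition state of the trifluoromethyl member and a C9-C4 distance of 2.61 Å at the transition state of the pentafluoroethyl member. The two groups linked through oxygen have a C9-C4 distance of 2.56 Å at the transition state of the methoxy member and a C9-C4 distance of 2.48 Å at the transition state of the acetoxy member. The three remaining groups have a C9-C4 distance of 2.49 Å at the transition state of the methyl member, a C9-C4 distance of 2.53 Å at the transition state of the cyclopropyl member and a C9-C4 distance of 2.49 Å at the transition state of the cyanomethyl member.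

Does the C9-C4 distance at the transition state go along with the barrier?

Among the twelve members, in thirty-nine of the forty-six pairs that differ in both, the lower barrier in electronic energy above the separated molecules at ωB97M-V/def2-TZVP//B3LYP-D3(BJ)/def2-SVP in the gas phase goes with the longer C9-C4 distance at the transition state, in the other seven with the shorter; in fourteen further pairs the barrier differs though that distance does not.

The final question concerns how far the two new bonds have come. As for the position of the saddle point on the path, the transition state is early in all twelve members. For the oxygen-linked methoxy group, C9-C4 has made 25% of its change in bond order at the transition state of the methoxy member, and C1-C6 has made 36% of its change in bond order. With the nitrogen-linked group, C9-C4 has made 9% of its change in bond order at the transition state of the nitro member, and C1-C6 has made 19% of its change in bond order. The trifluoroacetyl group, on a carbonyl carbon, gives a case of its own: C9-C4 has made 2% of its change in bond order at the transition state of the trifluoroacetyl member, and C1-C6 has made 7% of its change in bond order. For this member the calculation adds that C1-C6 and C9-C4 are about equally far along at the transition state of the trifluoroacetyl member.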